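A forecaster in this case could see the structures and the bonds that change, and it could see no computed number. The discussion here is confined to one step, and it starts where the forecaster started, with the drawing: `C/[N:9]=[N+:1](\C)[N-:5]C(=O)C(F)F.Br[C:7]#[CH:8]>>C[N:9]1[N:1](C)[N:5](C(=O)C(F)F)[CH:8]=[C:7]1Br`. As drawn, from left to right, this step is a 1,3-dipolar cycloaddition of an azimine to an alkyne. In the terms used throughout, partner A is `C/[N:9]=[N+:1](\C)[N-:5]C(=O)C(F)F`, which bears N1, N5 and N9, and partner B is `[CH:8]#[C:7]Br`, which bears C7 and C8.

The drawing already settles a good deal. In partner A, N1 stands between N9 and N5, bears a methyl group and carries the formal positive charge. N9 bears the other methyl group, and N5 carries the formal negative charge and the difluoroacetyl group. In partner B, C7 bears the bromine, C8 bears the hydrogen, and the two carbons share a triple bond. Two bonds form as drawn, N9-C7 and N5-C8, and they close a five-membered ring of N9, N1, N5, C8 and C7. N9-N1, drawn double in partner A, drops to a single bond, and C7-C8 is drawn double in the product. The drawing leaves open how long the new bonds are at the saddle point, how high the climb to it is, and where on the path it lies.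

The forecaster reasoned that the acyl group on N5 would pull electron density from the dipole. It reasoned that bromine on C7 would polarize the alkyne and leave C8 as the more electrophilic site. It concluded that the anionic N5 should bond to C8 first and that N9-C7 should lag. The forecaster expected an asynchronous transition state with N5-C8 appreciably shorter than N9-C7. The forecaster judged that the acylated dipole and the bromine-bearing alkyne would form no strongly matched pair. It reasoned from that pairing toward its figure for the barrier. It expected the alkyne to be still close to linear and the dipole only beginning to bend. The forecaster concluded that the transition state should be central and neither very early nor late.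

Geometry is the plainest place to begin. The optimised saddle point has N9-C7 measuring 2.19 Å at the transition state. The forecast of 2.35 Å for N9-C7 came out 0.16 Å too long. At the other terminus of the three nitrogens, the same structure has N5-C8 measuring 2.17 Å. The forecast of 2.15 Å for N5-C8 came out 0.02 Å too short, which counts as a hit. The finished ring, for comparison, has N9-C7 measuring 1.42 Å at the product end of the path and N5-C8 measuring 1.42 Å.

The energies come next, and energies are given in electronic energy at ωB97M-V/def2-TZVP//B3LYP-D3(BJ)/def2-SVP in the gas phase, unless something else is named, and a barrier is counted from the separated molecules. The saddle point can be taken apart into its two partners and the contact between them: the 8.9 kcal/mol of electronic energy to distort partner A, the 11.1 kcal/mol of electronic energy to distort partner B and the electronic interaction energy of -14.8 kcal/mol between them add up to the barrier of 5.2 kcal/mol in electronic energy above the separated molecules at B3LYP-D3(BJ)/def2-SVP in the gas phase. Of the two partners, the electronic distortion energy of partner B at B3LYP-D3(BJ)/def2-SVP in the gas phase, 11.1 kcal/mol, is larger than that of partner A, 8.9 kcal/mol. The climb itself comes out in the calculation as a barrier of 11.5 kcal/mol in electronic energy above the separated molecules at ωB97M-V/def2-TZVP//B3LYP-D3(BJ)/def2-SVP in the gas phase. The blind forecast of 18.0 kcal/mol for the barrier in electronic energy above the separated molecules at ωB97M-V/def2-TZVP//B3LYP-D3(BJ)/def2-SVP in the gas phase came out 6.5 kcal/mol too high. Across the whole step, the balance is a -67.0 kcal/mol reaction energy in electronic energy between the separate, relaxed molecules of the two sides at ωB97M-V/def2-TZVP//B3LYP-D3(BJ)/def2-SVP in the gas phase.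

That leaves the state of the bonds at the saddle point, and the bond orders are of Wiberg's kind, in the IAO basis and the charges are IAO charges, at B3LYP-D3(BJ)/def2-SVP. The two new contacts stand as N9-C7 with a bond order of 0.31 at the transition state and N5-C8 with a bond order of 0.30. The bonds of the partners stand as N9-N1 with a bond order of 1.37, C7-C8 with a bond order of 2.48 and N1-N5 with a bond order of 1.23. Between the partners, partner A has given up 0.03 e of charge at the transition state, and partner B has taken up 0.03 e of charge at the transition state. One end of the dipole shows a charge of -0.24 e on N9 at the reactant end of the path and a charge of -0.18 e on N9 at the transition state. The acylated end shows a charge of -0.33 e on N5 at the reactant end of the path and a charge of -0.24 e on N5 at the transition state.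

Progress along the path can be stated bond by bond. N9-C7 has made 29% of its change in bond order, and N5-C8 has made 28% of its change in bond order. On average the two forming bonds stand at 29% of their change in bond order, and the structure has a synchronicity of 0.99 at the transition state. Along the path the bonds change in one stage, and along the path N9-C7 and N5-C8 change together. As to the place of the saddle point on that path, the blind forecast that the transition state would be central does not hold: the transition state is early.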